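`O=C[C:9](C=O)=[S+:4][O-:1].FC(F)(F)[C:8]#[CH:6]`

Let us start with the ring of five atoms in which the bonds change: C9, S4, O1, C8 and C6, joined on the board in that order and closed back to C9. The step as drawn is `O=C[C:9](C=O)=[S+:4][O-:1].FC(F)(F)[C:8]#[CH:6]>>O=C[C:9]1(C=O)[S:4][O:1][C:8](C(F)(F)F)=[CH:6]1`. As drawn, from left to right, this step is a 1,3-dipolar cycloaddition of a sulfine (a thiocarbonyl oxide) to an alkyne. Partner A is `O=C[C:9](C=O)=[S+:4][O-:1]`, which bears O1, S4 and C9, and partner B is `[CH:6]#[C:8]C(F)(F)F`, which bears C6 and C8.

Now we read the drawing bond by bond. Two bonds form, C9-C6 and O1-C8, and no bond breaks. C9-S4 drops to a single bond. The triple bond C6-C8 ends up as a double bond inside the new ring. S4 and O1 stay joined, and the formal charges they carry on the left are gone on the right.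

Next we look at what sits on these atoms. C9 carries two formyl groups, C8 carries the trifluoromethyl group, and C6 carries a hydrogen. O1 and S4 carry nothing beyond their ring neighbours.

That leaves us with open questions. How long are the new bonds at the saddle point? Do the two ends of the ring close alike? Which pair of frontier orbitals lies closer across the two partners? What does the bending cost?

We take the geometry to begin with. The saddle point shows lengths of 2.30 Å for C9-C6 and 2.01 Å for O1-C8 at the transition state. Beside them on the board go C9-C6 at 1.51 Å at the product end of the path and O1-C8 at 1.34 Å.

Now for the bonding: the bond orders are of Wiberg's kind, in the IAO basis and the charges are IAO charges, at B3LYP-D3(BJ)/def2-SVP. The two new bonds carry a C9-C6 bond order of 0.29 at the transition state and an O1-C8 bond order of 0.35. Around the rest of the ring we read a C9-S4 bond order of 1.27, a C6-C8 bond order of 2.43 and an S4-O1 bond order of 1.18. How far has each new bond travelled? C9-C6 has made 29% of its change in bond order, and O1-C8 has made 32% of its change in bond order. At the transition state, O1-C8 and C9-C6 are about equally far along. Where does that put the saddle point between the two ends? On average the two forming bonds stand at 30% of their change in bond order at the transition state, and the saddle point is early. We also note a synchronicity of 0.95 at the transition state, and along the path the bonds change in one stage.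

Now the orbitals across the two partners. The gap from the HOMO of partner B to the LUMO of partner A at B3LYP-D3(BJ)/def2-SVP, 4.5 eV, is smaller than the gap from the HOMO of partner A to the LUMO of partner B at B3LYP-D3(BJ)/def2-SVP, 7.3 eV.

How high is the climb? For the energies, what follows is free energy (harmonic, 1 atm) at ωB97M-V/def2-TZVP on geometries from B3LYP-D3(BJ)/def2-SVP in the gas phase, with each barrier counted from the complex of the two partners, wherever nothing else is named. The calculation gives a 26.7 kcal/mol barrier at ωB97M-V/def2-TZVP//B3LYP-D3(BJ)/def2-SVP in the gas phase, in free energy (harmonic, 1 atm), above the complex of the two partners.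

What does it cost, in electronic energy, to bend each partner into its shape? The electronic distortion energy of partner A at B3LYP-D3(BJ)/def2-SVP in the gas phase, 11.0 kcal/mol, and that of partner B, 11.0 kcal/mol, are about the same. Once bent, the partners meet with an electronic interaction energy of -10.2 kcal/mol between the two distorted partners at the transition state at B3LYP-D3(BJ)/def2-SVP in the gas phase.

Where does the step end? The computed path closes with a reaction energy of -43.8 kcal/mol at ωB97M-V/def2-TZVP//B3LYP-D3(BJ)/def2-SVP in the gas phase, in free energy (harmonic, 1 atm), between the minima at the two ends of the path.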